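`CO[B:1](OC)[CH2:4]/[CH:8]=[CH:9]/Cl.FC(F)C[CH:5]=[O:2]`

Two bonds form in this step, C9-C5 and B1-O2, and one breaks, C4-B1: `CO[B:1](OC)[CH2:4]/[CH:8]=[CH:9]/Cl.FC(F)C[CH:5]=[O:2]>>CO[B:1](OC)[O:2][C@@H:5](CC(F)F)[C@@H:9](Cl)[CH:8]=[CH2:4]`. As drawn, from left to right, this step is an allylboration of an aldehyde. Now trace the rest of the drawing with me. C8-C4 rises to a double bond, C9-C8 drops to a single bond, and O2-C5 drops to a single bond. The chlorine stays on C9, and the two methoxy groups stay on B1. At the transition state the reacting atoms form a ring of six atoms, and its shape is a chair.

So what do you have to ask? How high is the saddle point above the starting molecules? And when someone quotes you "the barrier", which number do they mean? Does each kind of energy put the saddle point at the same height? Let's settle the convention: barriers are counted from the separated molecules; unless something else is named they are given in electronic energy, in the gas phase, at ωB97M-V/def2-TZVP//B3LYP-D3(BJ)/def2-SVP.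

Start with the bare electronic energy. For this saddle point the calculation gives a barrier of 7.2 kcal/mol in electronic energy above the separated molecules at ωB97M-V/def2-TZVP//B3LYP-D3(BJ)/def2-SVP in the gas phase.

Now bring in the zero-point energy. What do you read with that term included? You read a barrier of 8.9 kcal/mol in electronic energy with zero-point energy above the separated molecules at ωB97M-V/def2-TZVP//B3LYP-D3(BJ)/def2-SVP in the gas phase. Going from electronic energy to electronic energy with zero-point energy at B3LYP-D3(BJ)/def2-SVP in the gas phase raises the barrier, counted from the separated molecules, by 1.8 kcal/mol.

Next comes enthalpy. The enthalpy of activation is the heat you must supply, at constant pressure, to take the separated molecules up to the saddle point. Here you find a barrier of 7.8 kcal/mol in enthalpy above the separated molecules at ωB97M-V/def2-TZVP//B3LYP-D3(BJ)/def2-SVP in the gas phase. Going from electronic energy to enthalpy at B3LYP-D3(BJ)/def2-SVP in the gas phase moves the barrier, counted from the separated molecules, by 0.7 kcal/mol, which counts as about the same.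

Now for free energy. What do you write down? You write down a barrier of 24.1 kcal/mol in free energy (harmonic, 1 atm) above the separated molecules at ωB97M-V/def2-TZVP//B3LYP-D3(BJ)/def2-SVP in the gas phase. Going from electronic energy to free energy (harmonic, 1 atm) at B3LYP-D3(BJ)/def2-SVP in the gas phase raises the barrier, counted from the separated molecules, by 16.9 kcal/mol.

Does the treatment of the low modes matter? Switch to the treatment after Grimme and you have a barrier of 24.3 kcal/mol in free energy (low modes after Grimme, 1 atm) above the separated molecules at ωB97M-V/def2-TZVP//B3LYP-D3(BJ)/def2-SVP in the gas phase.

The standard state is the last thing you can change here. Change it while keeping the harmonic treatment and you have a barrier of 22.2 kcal/mol in free energy (harmonic, 1 M) above the separated molecules at ωB97M-V/def2-TZVP//B3LYP-D3(BJ)/def2-SVP in the gas phase. Change it with the low modes after Grimme and you arrive at a barrier of 22.4 kcal/mol in free energy (low modes after Grimme, 1 M) above the separated molecules at ωB97M-V/def2-TZVP//B3LYP-D3(BJ)/def2-SVP in the gas phase.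

Where does the step lead? The path closes with a reaction energy in electronic energy between the minima at the two ends of the path at B3LYP-D3(BJ)/def2-SVP in the gas phase that comes to -33.7 kcal/mol. The calculation also has a reaction energy in electronic energy between the minima at the two ends of the path at ωB97M-V/def2-TZVP//B3LYP-D3(BJ)/def2-SVP in the gas phase that comes to -34.8 kcal/mol.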